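`O=C(C(F)(F)F)/[CH:4]=[S+:8]/[O-:2].CCCC[C:3]#[CH:6]`

Five atoms stand in the ring where the bonds change, C4, S8, O2, C6 and C3, and here is the step on the board: `O=C(C(F)(F)F)/[CH:4]=[S+:8]/[O-:2].CCCC[C:3]#[CH:6]>>CCCC[C:3]1=[CH:6][O:2][S:8][C@H:4]1C(=O)C(F)(F)F`. Let us read it slowly. On the left, C4 is double-bonded to S8, S8 carries O2, and C4 also holds a carbonyl group that bears the trifluoromethyl group. In the partner, C3 and C6 are the two ends of the triple bond; C3 carries the butyl chain and C6 its hydrogen. On the right, C3 is bonded to C4 and C6 to O2, so a ring of five closes. Two bonds form, C4-C3 and O2-C6. C4-S8 drops to a single bond. C3-C6 is drawn triple on the left and double on the right.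

As drawn, from left to right, this step is a 1,3-dipolar cycloaddition of a sulfine (a thiocarbonyl oxide) to an alkyne. This sulfine has two forms, and this step starts from the one with the larger group on carbon across from the oxygen; its barrier and reaction energy count from that form alone.

How high is the saddle point between these two ends? How does that height move as we change the kind of energy, and as we change the point from which we count?

We need a convention before any height goes on the board. The setting, unless another is named: electronic energy, ωB97M-V/def2-TZVP//B3LYP-D3(BJ)/def2-SVP, the gas phase, with a barrier measured from the separated molecules. The saddle point then stands at a barrier of 22.7 kcal/mol at ωB97M-V/def2-TZVP//B3LYP-D3(BJ)/def2-SVP in the gas phase, in electronic energy, above the separated molecules.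

Now we bring in the zero-point energy, and we write down a barrier of 23.7 kcal/mol at ωB97M-V/def2-TZVP//B3LYP-D3(BJ)/def2-SVP in the gas phase, in electronic energy with zero-point energy, above the separated molecules. Enthalpy is our next stop, with a barrier of 23.2 kcal/mol at ωB97M-V/def2-TZVP//B3LYP-D3(BJ)/def2-SVP in the gas phase, in enthalpy, above the separated molecules. Moving on to free energy, we have a barrier of 37.7 kcal/mol at ωB97M-V/def2-TZVP//B3LYP-D3(BJ)/def2-SVP in the gas phase, in free energy (harmonic, 1 atm), above the separated molecules. Then we change the treatment of the low modes, and the entry becomes a barrier of 38.2 kcal/mol at ωB97M-V/def2-TZVP//B3LYP-D3(BJ)/def2-SVP in the gas phase, in free energy (low modes after Grimme, 1 atm), above the separated molecules.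

One more choice remains for a free energy. The standard state of a free energy for dissolved species is the reference concentration at which each species is counted. With that reference we note a barrier of 35.8 kcal/mol at ωB97M-V/def2-TZVP//B3LYP-D3(BJ)/def2-SVP in the gas phase, in free energy (harmonic, 1 M), above the separated molecules. The other treatment of the low modes brings a barrier of 36.3 kcal/mol at ωB97M-V/def2-TZVP//B3LYP-D3(BJ)/def2-SVP in the gas phase, in free energy (low modes after Grimme, 1 M), above the separated molecules.

Now the other question: where do we put the zero? The two partners also have a complex, the minimum at the reactant end of the path, and that minimum is a starting point of its own. From there the calculation has a barrier of 26.3 kcal/mol at ωB97M-V/def2-TZVP//B3LYP-D3(BJ)/def2-SVP in the gas phase, in electronic energy, above the complex of the two partners. We keep this zero for the free energy and write a barrier of 28.6 kcal/mol at ωB97M-V/def2-TZVP//B3LYP-D3(BJ)/def2-SVP in the gas phase, in free energy (low modes after Grimme, 1 atm), above the complex of the two partners.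

How far apart do the two zeros lie? Counted from the complex of the two partners the barrier in electronic energy at B3LYP-D3(BJ)/def2-SVP in the gas phase is 6.2 kcal/mol higher than counted from the separated molecules. The depth of the complex is no sharp number here: in a double-zeta basis close partners borrow each other's basis functions, and that lowers both the complex and the transition state by a few kcal/mol against the separated molecules.

Where does the step lead, once the ring stands as `CCCCC1=COS[C@H]1C(=O)C(F)(F)F`? The step has a reaction energy of -46.6 kcal/mol at ωB97M-V/def2-TZVP//B3LYP-D3(BJ)/def2-SVP in the gas phase, in electronic energy, between the minima at the two ends of the path. The step shows a reaction energy of -55.0 kcal/mol at B3LYP-D3(BJ)/def2-SVP in the gas phase, in electronic energy, between the minima at the two ends of the path.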